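Let us read the board group by group, starting from the whole step: `COC(=O)C[C:1]#[N+:4][S-:3].c1coc([C:9]#[CH:8])n1>>COC(=O)C[c:1]1[n:4][s:3][c:9](-c2ncco2)[cH:8]1`. On the left, one reactant has a methylene group on C1, and that methylene group also carries a methyl ester group. C1 is triply bonded to N4, and N4 is bonded to S3, which stands at the end of the chain. The formal charges are plus on N4 and minus on S3. The other reactant holds its triple bond between C8 and C9. C8 carries one hydrogen. C9 carries a ring of carbon, oxygen and nitrogen atoms, attached through the ring carbon that stands between the oxygen and the nitrogen.

The step drawn here, read from left to right, is a 1,3-dipolar cycloaddition of a nitrile sulfide to an alkyne.

On the right, the drawn product has two five-membered rings joined by a single bond, and it carries no formal charges. Going round the new ring, we meet C1, N4, S3, C9 and C8. C1 keeps the methylene group and its ester, C9 keeps the other ring, and C8 keeps its hydrogen. Two bonds form, C1-C8 and S3-C9. C1-N4 and C8-C9 are triple bonds on the left and ring bonds on the right.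

That leaves us with several open questions. Where along the path does the transition state lie? How high is the barrier? Does the path break into stages? Do the two new bonds change together, or one after the other?

We need two conventions on the board. For the energies, barriers are counted from the complex of the two partners; unless something else is named they are given in electronic energy, in the gas phase, at B3LYP-D3(BJ)/def2-SVP. For the bonds, bond orders are Wiberg bond orders in the IAO basis.

Now we walk the path from the reactant end. What we watch are the gap between C1 and C8 and the gap between S3 and C9, each with its bond order, and the energy at the same spot.

25% into the stretch of the path in which the bonds change, the electronic energy at B3LYP-D3(BJ)/def2-SVP in the gas phase stands at 13.5 kcal/mol above the complex of the two partners; C1-C8 is 2.40 Å long (bond order 0.20), S3-C9 is 2.68 Å long (0.19).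

Now we can mark the saddle point on the path. The transition state comes at 25% of the stretch of the path in which the bonds change, and judged by how far the bond changes have come, the transition state is early.

Next we want its height. The climb from the complex comes out as a barrier in electronic energy above the complex of the two partners at B3LYP-D3(BJ)/def2-SVP in the gas phase that comes to 13.5 kcal/mol. Beside it stands a barrier in electronic energy above the complex of the two partners at ωB97M-V/def2-TZVP//B3LYP-D3(BJ)/def2-SVP in the gas phase that comes to 16.5 kcal/mol.

Now for the stages. Along the path the bonds change in one stage.

And what of the two new bonds at the saddle point? S3-C9 and C1-C8 are about equally far along at the transition state.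

Where along the stretch does each of them reach the middle of its change? C1-C8 reaches half of its change at 50% of the stretch of the path in which the bonds change, and S3-C9 reaches half of its change at 53% of that stretch.

Next we look at the same two gaps near the close of the stretch, with the new ring in view.

97% into the stretch of the path in which the bonds change, the electronic energy at B3LYP-D3(BJ)/def2-SVP in the gas phase stands at 59.8 kcal/mol below the complex of the two partners; C1-C8 is 1.48 Å long (bond order 1.20), S3-C9 is 1.90 Å long (1.05).

The point at 97% of that stretch is not the path's end: its energy stands 17.8 kcal/mol above the minimum at the product end of the path. For the whole step, the calculation finds a reaction energy in electronic energy between the minima at the two ends of the path at B3LYP-D3(BJ)/def2-SVP in the gas phase that comes to -77.6 kcal/mol.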